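`CC[S+:5]([CH2:8][CH3:9])[CH-:4]C#N>>[CH2:9]=[CH2:8].CC[S:5][CH2:4]C#N`

`CC[S+:5]([CH-:4]C)[CH2:8][CH3:9]>>CC[S:5][CH2:4]C.[CH2:8]=[CH2:9]`

Taken from left to right as drawn, each of the two reactions is an alpha',beta elimination of a free sulfonium ylide over five centres, the ylide carbon taking the beta hydrogen, giving an alkene and a sulfide.

The single change between the two structures is one group: the cyano member has a cyano group where the methyl member has a methyl group. On the left-hand side of either reaction stands one molecule, the ylide, in which S5 carries a positive formal charge and the neighbouring C4 a negative one. S5 bears two ethyl groups, one of them made up of C8 and C9, with H9 on C9. On the right-hand side stand two molecules: the alkene built from C8 and C9, and the neutral sulfide that holds S5 and C4. The right-hand side has the new bond H9-C4, and C9-C8 rises to a double bond. H9-C9 and C8-S5 are gone. On both sides the varied group stands directly on C4, itself an atom whose bonds change.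

Neither the level nor the medium changes: each number is a reaction energy at B3LYP-D3(BJ)/def2-SVP in the gas phase; lower means further towards the negative; at 1.0 kcal/mol or less apart, two reaction energies are too close to call; right-hand side less left-hand side, taken between the separate, relaxed molecules of the two sides: that is either member's reaction energy; the same structures, optimised at B3LYP-D3(BJ)/def2-SVP, are used for both kinds of energy, and the harmonic frequencies come from that level; the conditions behind a free energy are an ideal gas at 1 atm for each molecule, and 298.15 K; where one molecule becomes two, vibration is traded for the free motion of a further molecule, and the entropy so gained puts the reaction energy in free energy below the electronic one.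

Taken in electronic energy, the reaction energy is -8.7 kcal/mol in the cyano member's case and -30.0 kcal/mol in the methyl member's; the methyl member's reaction energy is the lower of the two, by 21.3 kcal/mol.

In free energy the cyano member shows a reaction energy of -21.3 kcal/mol, the methyl member one of -40.6 kcal/mol; the two differ by 19.3 kcal/mol, with the methyl member the lower.

The methyl member's reaction energy less the cyano member's equals the energy of an exchange on paper, in which the methyl member's reaction runs forwards and the cyano member's backwards.

From electronic energy to free energy, -12.6 kcal/mol is the shift of the cyano member's reaction energy and -10.6 kcal/mol that of the methyl member's; the difference between the two changes by 2.0 kcal/mol, from -21.3 kcal/mol to -19.3 kcal/mol.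

For this class the count runs over 45 pairs, which draw on 38 reactions: by size, reaction energies shift by 13.4 kcal/mol in the median and differences change by 0.4 kcal/mol; eight in ten differences change by no more than 0.9 kcal/mol; of 33 pairs with a lower member in electronic energy, that member is still the lower in free energy in 31, the other one in none, and the call is too close in 2; this pair was itself counted for the class.

For one more pair from the class, the difference in electronic energy is kept as the estimate in free energy, with 0.9 kcal/mol either way covering eight cases out of ten; in 31 of the 33 ranked pairs the lower member stays the same; a difference changes by 0.4 kcal/mol in the median, a reaction energy on its own shifts by 13.4 kcal/mol: at least twice as much; the 0.9 kcal/mol reflects how the differences scatter, not how accurate the harmonic treatment is.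

For this pair the rule is off by 2.0 kcal/mol, a miss outside the 0.9 kcal/mol that covers eight pairs in ten; the ranking is the same both times: the methyl member lies lower in electronic energy and in free energy.

How often such an estimate holds was counted on some computed cases of the class; for further cases it may hold less often.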